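On seeing `C=CC` and `[H]/N=C/N` side by side, the forecaster thought at once of an exchange of two single bonds within one small ring of reacting atoms. The drawn reaction, `C=[CH:4]C.[H]/N=[CH:3]/[NH2:8]>>[H]/N=[CH:3]/[C:4](=C)C.[NH3:8]`, shows what has to happen. H4 leaves C4 and goes to the amino nitrogen N8. C3 lets go of N8 and is taken up by C4. The products are `[H]/N=C/C(=C)C` and ammonia, `N`.

The forecaster reasoned that nothing ionic would help such an exchange. It reasoned that the two bonds to be broken and the two to be made could not overlap well at once in so small a ring. The cost was expected to come from pulling apart the bond of H4 to the alkene carbon and the conjugated bond of C3 to the amino nitrogen while the new bonds would still give back few returns. The forecaster thought that the methyl group on the alkene carbon and the two nitrogen atoms around the amidine carbon would offer scant relief. The barrier was expected to stay that of a four-centre exchange of this kind. On geometry, the forecaster argued that the two sides of the reaction should lie close in energy, and that the saddle point should therefore stand midway between them. The new carbon-carbon contact was expected to be still long there, and the bond from the amidine carbon to the amino nitrogen was expected to be clearly stretched beyond its resting length.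

The calculated results need names for the two molecules: partner A is `C=[CH:4]C`, which bears C4 and H4, and partner B is `[H]/N=[CH:3]/[NH2:8]`, which bears C3 and N8. In the optimised saddle point the reacting atoms C4, H4, N8 and C3 form a ring of four atoms, and the structure has a single imaginary frequency of 1187i cm-1. The geometry comes before any energy. For the new carbon-carbon contact the optimised structure has C4-C3 at 2.11 Å at the transition state, against C4-C3 at 1.47 Å at the product end of the path. On this distance, the blind forecast of 2.10 Å for C4-C3 at the transition state is 0.01 Å shorter than the calculated value and counts as a hit. The bond from the amidine carbon to the departing nitrogen starts with N8-C3 at 1.37 Å at the reactant end of the path, and the saddle point has N8-C3 at 1.52 Å at the transition state. The forecast of 1.85 Å for N8-C3 is 0.33 Å longer than the calculated value. The hydrogen in transit is described by C4-H4 at 1.68 Å and H4-N8 at 1.13 Å. The imaginary mode is a matter of this hydrogen: of the stretching of the four forming and breaking bonds in the imaginary mode, C4-H4 makes up 76%, and of the stretching of the four forming and breaking bonds in the imaginary mode, H4-N8 makes up 23%.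

Lengths alone leave open how much bonding remains, and for that a definition is required: the bond orders are of Wiberg's kind, in the IAO basis and the charges are IAO charges, at B3LYP-D3(BJ)/def2-SVP. Bond by bond, C4-H4 has made 78% of its change in bond order at the transition state, and H4-N8 has made 65% of its change in bond order. For the two bonds among the heavy atoms, C4-C3 has made 35% of its change in bond order, while N8-C3 has made 27% of its change in bond order. Along the path itself, along the path C4-H4 and H4-N8 change together, and along the path N8-C3 lags behind C4-H4. The four figures have a mean: on average the four forming and breaking bonds stand at 51% of their change in bond order at the transition state. As to where the saddle point stands between the two sides, the blind forecast that the transition state would be central holds: the transition state is central.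

The energies come next, and their convention is stated once: energies are given in electronic energy at ωB97M-V/def2-TZVP//B3LYP-D3(BJ)/def2-SVP in the gas phase, unless something else is named, and a barrier is counted from the separated molecules. The two sides of the reaction are separated by a reaction energy of -0.2 kcal/mol in electronic energy between the separate, relaxed molecules of the two sides at ωB97M-V/def2-TZVP//B3LYP-D3(BJ)/def2-SVP in the gas phase. The climb can be split between the two molecules. Bending the alkene takes 58.4 kcal/mol of electronic energy to distort partner A into its transition-state shape at B3LYP-D3(BJ)/def2-SVP in the gas phase. The amidine takes 19.8 kcal/mol of electronic energy to distort partner B into its transition-state shape at B3LYP-D3(BJ)/def2-SVP in the gas phase. Set against these costs is an electronic interaction energy of -4.7 kcal/mol between the two distorted partners at the transition state at B3LYP-D3(BJ)/def2-SVP in the gas phase. The height of the saddle point has been evaluated with three functionals on one geometry: with the saddle point and the minima on both sides kept as optimised at B3LYP-D3(BJ)/def2-SVP, the barrier in electronic energy above the separated molecules in the gas phase comes to 73.6 kcal/mol at B3LYP-D3(BJ)/def2-SVP, 78.6 kcal/mol at M06-2X/def2-TZVP and 78.9 kcal/mol at ωB97M-V/def2-TZVP. Regarding that height, the blind forecast of 78.0 kcal/mol for the barrier in electronic energy above the separated molecules at ωB97M-V/def2-TZVP//B3LYP-D3(BJ)/def2-SVP in the gas phase lies 0.9 kcal/mol under the calculated value and counts as a hit.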